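Look at the step as drawn: `C=C[N:1]=[N+:9]=[N-:6].COC(=O)O[CH:3]=[C:5](C)C>>C=C[N:1]1[N:9]=[N:6][C:5](C)(C)[C@H:3]1OC(=O)OC`. What sits on the reacting atoms? N1 carries a vinyl group, and N6 is the bare terminal nitrogen of the azide, with N9 between them. C3 carries one hydrogen and the carbonate oxygen, and C5 carries two methyl groups. C3 and C5 share the double bond of the alkene. Two bonds form, N1-C3 and N6-C5, and they close a five-membered ring of N1, N9, N6, C5 and C3, in which C3-C5 and N1-N9 each drop to a single bond.

As drawn, from left to right, this step is a 1,3-dipolar cycloaddition of an azide to an alkene.

What should you expect from these structures? The forecaster reasoned that the carbonyl of the carbonate would drain the oxygen's donation into the alkene. It reasoned that the two methyl groups on C5 would be the bigger problem, because the forming N6-C5 bond would have to push past them. It expected the vinyl group on N1 to help a little. The forecaster concluded that the barrier should lie somewhat above that of an alkene free of those methyl groups. Two pi bonds spent on two sigma bonds should release energy. The forecaster expected the lost conjugation of the azide and the methyl groups on the new ring to trim that gain.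

So how high is the barrier? Energies are given in electronic energy at ωB97M-V/def2-TZVP//B3LYP-D3(BJ)/def2-SVP in the gas phase and a barrier is counted from the separated molecules, unless something else is named. The calculation gives the step a barrier of 20.0 kcal/mol in electronic energy above the separated molecules at ωB97M-V/def2-TZVP//B3LYP-D3(BJ)/def2-SVP in the gas phase. The blind forecast of 24.0 kcal/mol for the barrier in electronic energy above the separated molecules at ωB97M-V/def2-TZVP//B3LYP-D3(BJ)/def2-SVP in the gas phase turned out 4.0 kcal/mol too high.

That is the bare electronic figure, so take the other kinds of energy in turn. Go one term up and you get a barrier of 21.0 kcal/mol in electronic energy with zero-point energy above the separated molecules at ωB97M-V/def2-TZVP//B3LYP-D3(BJ)/def2-SVP in the gas phase. Next comes a barrier of 20.4 kcal/mol in enthalpy above the separated molecules at ωB97M-V/def2-TZVP//B3LYP-D3(BJ)/def2-SVP in the gas phase.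

What is the free energy of activation? It is the height that governs the rate of a step at a given temperature. For this saddle point you get a barrier of 34.2 kcal/mol in free energy (harmonic, 1 atm) above the separated molecules at ωB97M-V/def2-TZVP//B3LYP-D3(BJ)/def2-SVP in the gas phase. Treat the low modes another way and you have a barrier of 34.8 kcal/mol in free energy (low modes after Grimme, 1 atm) above the separated molecules at ωB97M-V/def2-TZVP//B3LYP-D3(BJ)/def2-SVP in the gas phase. The standard state is the last choice, and it brings a barrier of 32.3 kcal/mol in free energy (harmonic, 1 M) above the separated molecules at ωB97M-V/def2-TZVP//B3LYP-D3(BJ)/def2-SVP in the gas phase. With both changes you arrive at a barrier of 32.9 kcal/mol in free energy (low modes after Grimme, 1 M) above the separated molecules at ωB97M-V/def2-TZVP//B3LYP-D3(BJ)/def2-SVP in the gas phase.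

And the level of theory, on the same geometries? The barrier in electronic energy above the separated molecules in the gas phase, always with the saddle point and the minima on both sides as optimised at B3LYP-D3(BJ)/def2-SVP, comes to 13.1 kcal/mol at B3LYP-D3(BJ)/def2-SVP, 17.1 kcal/mol at M06-2X/6-31G(d), 22.8 kcal/mol at ωB97X-D/def2-TZVP and 20.0 kcal/mol at ωB97M-V/def2-TZVP. Take two of these levels in turn. Set against B3LYP-D3(BJ)/def2-SVP, M06-2X/6-31G(d)//B3LYP-D3(BJ)/def2-SVP raises the barrier, counted from the separated molecules, by 4.0 kcal/mol; both barriers are in electronic energy in the gas phase. Set against B3LYP-D3(BJ)/def2-SVP, ωB97X-D/def2-TZVP//B3LYP-D3(BJ)/def2-SVP raises the barrier, counted from the separated molecules, by 9.7 kcal/mol; both barriers are in electronic energy in the gas phase.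

Where does the step lead? The optimising level gives a reaction energy that comes to -23.4 kcal/mol in electronic energy between the minima at the two ends of the path at B3LYP-D3(BJ)/def2-SVP in the gas phase. The step delivers a reaction energy that comes to -29.5 kcal/mol in electronic energy between the minima at the two ends of the path at ωB97M-V/def2-TZVP//B3LYP-D3(BJ)/def2-SVP in the gas phase. The calculation also reports a reaction energy that comes to -37.2 kcal/mol in electronic energy between the separate, relaxed molecules of the two sides at ωB97M-V/def2-TZVP//B3LYP-D3(BJ)/def2-SVP in the gas phase. The blind forecast of -29.0 kcal/mol for the reaction energy in electronic energy between the separate, relaxed molecules of the two sides at ωB97M-V/def2-TZVP//B3LYP-D3(BJ)/def2-SVP in the gas phase turned out 8.2 kcal/mol too high.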